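Let us start with the ring of six atoms in which the bonds change, and let us put the step on the board: `N#C[C:2]1=[CH:9]C[CH:1]=[CH:6]1.CC(=O)[C:4]#[CH:8]>>CC(=O)[C:4]1=[CH:8][C@@H:1]2C[C@H:9]1[C:2](C#N)=[CH:6]2`. Going round that ring we pass C1, C6, C2, C9, C4 and C8. The cyano group stands on C2, and the acetyl group stands on C4. Two bonds form, C9-C4 and C1-C8. C2-C6 rises to a double bond, while C9-C2 and C6-C1 each drop to a single bond. C4-C8 is drawn as a triple bond on the left and as a double bond on the right.

As drawn, from left to right, this step is a Diels-Alder reaction with an alkyne as the dienophile.

Turning an acyl group about its bond to the alkyne carbon can give more than one saddle point, and only one of them is given here, so its barrier is not shown to be the lowest; in a check of twelve reactions of ester and ketone alkynes (b3lyp-d3bj with def2-svp, three starts each, one group turned) two or three were found, the next about as high as the lowest on ten.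

Now we want to write a barrier for this saddle point beside the arrow. Which kind of energy do we quote? From which zero do we count? How far apart do the possible numbers lie?

We fix a convention: the level is ωB97M-V/def2-TZVP//B3LYP-D3(BJ)/def2-SVP in the gas phase, the energies are given in electronic energy and a barrier is counted from the separated molecules, unless something else is named. On that footing the calculation gives a barrier that comes to 14.8 kcal/mol in electronic energy above the separated molecules at ωB97M-V/def2-TZVP//B3LYP-D3(BJ)/def2-SVP in the gas phase.

Let us walk through the kinds of energy, one at a time. With the zero-point term included, we write a barrier that comes to 16.2 kcal/mol in electronic energy with zero-point energy above the separated molecules at ωB97M-V/def2-TZVP//B3LYP-D3(BJ)/def2-SVP in the gas phase. Enthalpy is the next entry on the board, with a barrier that comes to 15.7 kcal/mol in enthalpy above the separated molecules at ωB97M-V/def2-TZVP//B3LYP-D3(BJ)/def2-SVP in the gas phase. The harmonic treatment of free energy brings us to a barrier that comes to 28.8 kcal/mol in free energy (harmonic, 1 atm) above the separated molecules at ωB97M-V/def2-TZVP//B3LYP-D3(BJ)/def2-SVP in the gas phase. Then we turn to the low modes, and here the computed entry is a barrier that comes to 29.6 kcal/mol in free energy (low modes after Grimme, 1 atm) above the separated molecules at ωB97M-V/def2-TZVP//B3LYP-D3(BJ)/def2-SVP in the gas phase.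

Another choice remains, the standard state. The standard state of a free energy is the agreed reference concentration at which each species is taken to stand. On that scale the harmonic column shows a barrier that comes to 26.9 kcal/mol in free energy (harmonic, 1 M) above the separated molecules at ωB97M-V/def2-TZVP//B3LYP-D3(BJ)/def2-SVP in the gas phase. Beside it, the column with the low modes shows a barrier that comes to 27.7 kcal/mol in free energy (low modes after Grimme, 1 M) above the separated molecules at ωB97M-V/def2-TZVP//B3LYP-D3(BJ)/def2-SVP in the gas phase.

Until now every entry has started from the separated molecules. Where else can the count start? The two partners also form a complex, and that gives us a second zero. On this count the calculation arrives at a barrier that comes to 20.6 kcal/mol in electronic energy above the complex of the two partners at ωB97M-V/def2-TZVP//B3LYP-D3(BJ)/def2-SVP in the gas phase. For free energy with the low modes treated, we write a barrier that comes to 22.8 kcal/mol in free energy (low modes after Grimme, 1 atm) above the complex of the two partners at ωB97M-V/def2-TZVP//B3LYP-D3(BJ)/def2-SVP in the gas phase.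

How far apart do the two zeros themselves lie? Counted from the complex of the two partners the barrier in electronic energy at B3LYP-D3(BJ)/def2-SVP in the gas phase is 7.7 kcal/mol higher than counted from the separated molecules. The depth of the complex is no sharp number here: in a double-zeta basis close partners borrow each other's basis functions, and that lowers both the complex and the transition state by a few kcal/mol against the separated molecules.

Where does the step lead? The path has a -35.2 kcal/mol reaction energy in electronic energy between the minima at the two ends of the path at ωB97M-V/def2-TZVP//B3LYP-D3(BJ)/def2-SVP in the gas phase. It also has a -34.7 kcal/mol reaction energy in electronic energy between the minima at the two ends of the path at B3LYP-D3(BJ)/def2-SVP in the gas phase.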